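`O=[C:1]1[CH2:7]/[C:2](=C\c2ncco2)[O:6]1>>O=[C:1]=[O:6].C(c1ncco1)=[C:2]=[CH2:7]`

`O=[C:1]1[CH2:7]/[C:2](=C\OC(F)(F)F)[O:6]1>>O=[C:1]=[O:6].FC(F)(F)OC=[C:2]=[CH2:7]`

The pair shown is made of two reactions of a single class: each time, from left to right as drawn, a loss of carbon dioxide from a 4-alkylidene beta-lactone to an allene.

The single change between the two structures is one group: the oxazol-2-yl member carries an oxazol-2-yl group where the trifluoromethoxy member carries a trifluoromethoxy group. The oxazol-2-yl group is attached through the ring carbon between its nitrogen and oxygen, the trifluoromethoxy group through its oxygen. On the left-hand side of each reaction stands one molecule, a four-membered ring of C1, C7, C2 and O6, in which C1 bears a carbonyl oxygen and C2 bears an exocyclic double bond to a methine carbon. On the right-hand side stand two molecules: carbon dioxide, made of C1, O6 and the carbonyl oxygen, and an allene with C2 as its central carbon and C7 as its methylene end. In both members C7-C1 and O6-C2 break, and the ring is gone. C7-C2 rises to a double bond, and C1-O6 rises to a double bond. The changed group is bonded to neither C2 nor C7: it sits on the methine carbon, and that carbon is next to C2. On the right-hand side the methine carbon is the substituted end of the allene, bonded to C2.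

The reaction energies compared are electronic ones, from the single level B3LYP-D3(BJ)/def2-SVP; both reaction energies are defined alike: the difference between the separate, relaxed molecules of the two sides, with the left-hand side subtracted; a difference of 1.0 kcal/mol or less is too close to call; above that, the lower reaction energy is the more negative or less positive one; structures are not part of the comparison: reactants and products are the gas-phase ones in both media.

In the gas phase the oxazol-2-yl member shows a reaction energy of 3.4 kcal/mol, the trifluoromethoxy member one of 0.6 kcal/mol, so that the trifluoromethoxy member lies 2.8 kcal/mol lower.

The reaction energies in a conductor-like polarizable continuum model of acetonitrile are 3.6 kcal/mol (the oxazol-2-yl member) and 2.0 kcal/mol (the trifluoromethoxy member); the trifluoromethoxy member's reaction energy is the lower of the two, by 1.6 kcal/mol.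

The trifluoromethoxy member's reaction energy less the oxazol-2-yl member's equals the energy of an exchange on paper, in which the trifluoromethoxy member's reaction runs forwards and the oxazol-2-yl member's backwards.

The shifts from the gas phase to the conductor-like model of acetonitrile are +0.2 kcal/mol (the oxazol-2-yl member) and +1.4 kcal/mol (the trifluoromethoxy member); the difference was -2.8 kcal/mol and becomes -1.6 kcal/mol: a change of 1.2 kcal/mol.

For 51 counted pairs from 44 reactions of the class, the median sizes are 1.4 kcal/mol for the shift of a reaction energy and 0.6 kcal/mol for the change of a difference; in eight pairs out of ten the change stays at 1.2 kcal/mol or less; a lower member can be named in the gas phase in 29 pairs: in the conductor-like model of acetonitrile the same member is lower in 22, the other in none, and the call is too close in 7; the pairs counted for the class include this pair.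

On a further pair from this class, carry the difference in the gas phase over unchanged; eight times out of ten the difference in the conductor-like model of acetonitrile lies within 1.2 kcal/mol of that; of the 29 ranked pairs the ranking survives in 22; for a single reaction energy the median shift is 1.4 kcal/mol: at least twice a difference's 0.6 kcal/mol; agreement between the two settings is counted; the accuracy of the continuum model is a separate matter.

This pair: a change of 1.2 kcal/mol in the difference, within the 1.2 kcal/mol that covers eight pairs in ten; the ranking is the same both times: the trifluoromethoxy member lies lower in the gas phase and in the conductor-like model of acetonitrile.

How often such an estimate holds was counted on some computed cases of the class; for further cases it may hold less often.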